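Student: In `C/[N:3]=[N:2]\[CH:6](C)C>>C/[N:3]=[NH+:2]\[C-:6](C)C`, what has to happen to the hydrogen, and what does that cost?

Tutor: Name the bonds before anything else. C6-H6 breaks and N2-H6 forms. C6 and N2 are bonded to each other in the reactant `C/[N:3]=[N:2]\[CH:6](C)C`, so H6 changes its place between two neighbouring atoms. C6 carries two methyl groups besides H6. N2 is doubly bonded to N3, and N3 bears a methyl group. In the product `C/[N:3]=[NH+:2]\[C-:6](C)C` the drawing puts a positive formal charge on N2 and a negative one on C6.

The three reacting atoms, C6, N2 and H6, form a ring of three atoms at the transition state. That raises three questions. How long are the two bonds to H6 at the saddle point? Has one of them changed further than the other? Which side does the saddle point look like?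

The energies are electronic energies at B3LYP-D3/TZVP in the gas phase, each side as the set optimised it: the energies and the saddle point come from the RGD1 data set, which assigned the saddle point to this reaction with a trained classifier and reports no path followed from it at a DFT level. Ours are the bond orders (Wiberg, IAO basis) and the IAO charges, at B3LYP-D3(BJ)/def2-SVP on the set's geometries.

The optimised saddle point has N2-H6 at 1.19 Å and C6-H6 at 1.43 Å at the transition state. The bond orders tell how much bonding H6 keeps to each neighbour: the analysis assigns a bond order of 0.51 for N2-H6 and a bond order of 0.34 for C6-H6. Counted as shares of each bond's change, N2-H6 has made 58% of its change in bond order, and C6-H6 has made 63% of its change in bond order. On the comparison of the two: at the transition state, C6-H6 and N2-H6 are about equally far along. As for the side it looks like, the transition state is late.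

Two other bonds, one in the ring and one next to it, are drawn alike on both sides, and here the bond orders speak: the saddle point shows a bond order of 1.20 for C6-N2 at the transition state and a bond order of 1.55 for N2-N3.

Now your second question, the cost. The calculation gives a barrier above the reactant that comes to 61.7 kcal/mol. Comparing the two sides yields a 13.9 kcal/mol reaction energy. For the way back, from product to reactant, there is a 47.8 kcal/mol reverse barrier above the product.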